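A: The bonds at stake in `C=C(c1ccccc1Cl)/[CH:8]=[CH:9]\[CH:6]=[CH:4]/[CH3:7]>>C=C(c1ccccc1Cl)[CH2:8]/[CH:9]=[CH:6]\[CH:4]=[CH2:7]` are H7-C8, which forms, and H7-C7, which breaks.

B: So H7 starts on the methyl carbon C7. What happens along the chain?

A: H7 ends on C8, the chain carbon joined to the alkene carbon that carries the chlorophenyl ring. C7-C4 rises to a double bond, C6-C9 rises to a double bond, C4-C6 drops to a single bond, and C9-C8 drops to a single bond.

B: What do we call the step?

A: The step drawn here, read from left to right, is a [1,5]-sigmatropic hydrogen shift.

B: Where do the structures come from?

A: The saddle point and the minima on both sides were optimised at B3LYP-D3(BJ)/def2-SVP in the gas phase. Every other level here is a single point on those geometries.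

B: Two things are open, then. How high is the barrier at the level of the geometries? How far does the number differ at the other levels?

A: One convention first: unless something else is named, an energy here is an electronic energy at B3LYP-D3(BJ)/def2-SVP in the gas phase, and a barrier is counted from the reactant at its lowest located minimum. The calculation gives a 39.5 kcal/mol barrier in electronic energy above the reactant at its lowest located minimum at B3LYP-D3(BJ)/def2-SVP in the gas phase.

B: And the energy of the whole step?

A: The step has a reaction energy of 3.8 kcal/mol in electronic energy between the separate, relaxed molecules of the two sides at B3LYP-D3(BJ)/def2-SVP in the gas phase.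

B: Now the other levels, name by name. Begin with the same functional on another basis set. What is the barrier there?

A: Here the step shows a 41.1 kcal/mol barrier in electronic energy above the reactant at its lowest located minimum at B3LYP-D3(BJ)/6-31G(d)//B3LYP-D3(BJ)/def2-SVP in the gas phase. Alongside it stands a reaction energy of 4.5 kcal/mol in electronic energy between the separate, relaxed molecules of the two sides at B3LYP-D3(BJ)/6-31G(d)//B3LYP-D3(BJ)/def2-SVP in the gas phase. Set against B3LYP-D3(BJ)/def2-SVP, B3LYP-D3(BJ)/6-31G(d)//B3LYP-D3(BJ)/def2-SVP raises the barrier, counted from the reactant at its lowest located minimum, by 1.6 kcal/mol, both in electronic energy in the gas phase.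

B: Next, another functional. What comes out for the same structures?

A: This level yields a 38.6 kcal/mol barrier in electronic energy above the reactant at its lowest located minimum at PBE0-D3(BJ)/def2-TZVP//B3LYP-D3(BJ)/def2-SVP in the gas phase. With it comes a reaction energy of 4.1 kcal/mol in electronic energy between the separate, relaxed molecules of the two sides at PBE0-D3(BJ)/def2-TZVP//B3LYP-D3(BJ)/def2-SVP in the gas phase. Set against B3LYP-D3(BJ)/def2-SVP, PBE0-D3(BJ)/def2-TZVP//B3LYP-D3(BJ)/def2-SVP moves the barrier, counted from the reactant at its lowest located minimum, by 0.9 kcal/mol, which counts as about the same, both in electronic energy in the gas phase.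

B: And the third functional?

A: There the saddle point stands at a 41.4 kcal/mol barrier in electronic energy above the reactant at its lowest located minimum at M06-2X/def2-TZVP//B3LYP-D3(BJ)/def2-SVP in the gas phase. The two sides are separated by a reaction energy of 2.3 kcal/mol in electronic energy between the separate, relaxed molecules of the two sides at M06-2X/def2-TZVP//B3LYP-D3(BJ)/def2-SVP in the gas phase. Set against B3LYP-D3(BJ)/def2-SVP, M06-2X/def2-TZVP//B3LYP-D3(BJ)/def2-SVP raises the barrier, counted from the reactant at its lowest located minimum, by 1.9 kcal/mol, both in electronic energy in the gas phase.

B: The last functional comes with two basis sets. What does the first of them give?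

A: It yields a 41.6 kcal/mol barrier in electronic energy above the reactant at its lowest located minimum at ωB97X-D/6-311+G(d,p)//B3LYP-D3(BJ)/def2-SVP in the gas phase. Beside that stands a reaction energy of 2.1 kcal/mol in electronic energy between the separate, relaxed molecules of the two sides at ωB97X-D/6-311+G(d,p)//B3LYP-D3(BJ)/def2-SVP in the gas phase. Set against B3LYP-D3(BJ)/def2-SVP, ωB97X-D/6-311+G(d,p)//B3LYP-D3(BJ)/def2-SVP raises the barrier, counted from the reactant at its lowest located minimum, by 2.1 kcal/mol, both in electronic energy in the gas phase.

B: And the second basis set?

A: The step now shows a 41.9 kcal/mol barrier in electronic energy above the reactant at its lowest located minimum at ωB97X-D/def2-TZVP//B3LYP-D3(BJ)/def2-SVP in the gas phase. With it comes a reaction energy of 2.3 kcal/mol in electronic energy between the separate, relaxed molecules of the two sides at ωB97X-D/def2-TZVP//B3LYP-D3(BJ)/def2-SVP in the gas phase. Set against B3LYP-D3(BJ)/def2-SVP, ωB97X-D/def2-TZVP//B3LYP-D3(BJ)/def2-SVP raises the barrier, counted from the reactant at its lowest located minimum, by 2.4 kcal/mol, both in electronic energy in the gas phase.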